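At the reactant end of the path, before any bond has started to change, two separate molecules are present, and the step as drawn is `C/[N:5]=[N+:2](\C)[N-:9]C(=O)C(F)(F)F.CO/[CH:1]=[CH:7]/C>>CO[C@@H:1]1[N:5](C)[N:2](C)[N:9](C(=O)C(F)(F)F)[C@H:7]1C`. As drawn, from left to right, this step is a 1,3-dipolar cycloaddition of an azimine to an alkene.

Take the azimine `C/[N:5]=[N+:2](\C)[N-:9]C(=O)C(F)(F)F` atom by atom. It is an open chain of three nitrogen atoms, N5, N2 and N9. N5, at one end, carries a methyl group and is drawn with a double bond to N2. N2, the central atom, carries a second methyl group and the formal positive charge. N9, at the other end, is joined to N2 by a bond drawn single and carries the formal negative charge. N9 is also bonded to the carbonyl carbon of a trifluoroacetyl group, and the three fluorine atoms of that group are bonded to the carbon one position beyond the carbonyl.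

The alkene `CO/[CH:1]=[CH:7]/C` offers the double bond between C1 and C7, and each of these two carbons has one hydrogen. C1 bears a methoxy group, attached through its oxygen. C7 bears a methyl group.

Which atoms become bonded? The product `CO[C@@H:1]1[N:5](C)[N:2](C)[N:9](C(=O)C(F)(F)F)[C@H:7]1C` answers this from its connectivity. N5-C1 forms, joining the end of the chain that carries the methyl group to the carbon that carries the methoxy group. N9-C7 forms, joining the end of the chain that carries the trifluoroacetyl group to the carbon that carries the methyl group. Two bonds form, and none breaks. N5-N2 drops to a single bond, and C1-C7 drops to a single bond. N2-N9 is drawn single on both sides of the arrow.

The product is a saturated ring of five atoms, three nitrogens and two carbons, in the sequence C1, N5, N2, N9, C7. It is drawn with no formal charges. Every group stays on its atom: methyl on N5 and on N2, trifluoroacetyl on N9, methoxy on C1, methyl on C7.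

Between these two ends lies the saddle point, where the reacting atoms form a ring of five atoms, of the endo shape. Endo and exo go by the alkene's methyl group here, and not by its ether group. What remains to ask is where on the path that point stands, judged by N5-C1 and N9-C7.

Energies are electronic, at B3LYP-D3(BJ)/def2-SVP in the gas phase, counted from the complex of the two partners; how far a bond has come means the share made of its change in Wiberg bond order between the path's two ends. The barrier comes to 15.0 kcal/mol, the reaction energy to -32.9 kcal/mol. The saddle point in numbers: N5-C1 2.11 Å (bond order 0.37) and N9-C7 2.16 Å (bond order 0.33). 36%: so far, on the mean, the two forming bonds have come at the saddle point; over 45 steps of the class, computed alike, the median is 39%, and the middle eight tenths run from 35% to 41%: this step lies at the lower edge of that span, within a point of its end. These steps split at their median reaction energy, -26.9 kcal/mol: the more downhill half has its saddle points at a median of 38%, the other half at 40%: in this class the bonds have come less far at the saddle points of the more downhill steps; this step is of the more downhill half. Three classes, computed alike and ordered by their median reaction energies, each with that median and, behind it, the median of how far the bonds have come at its saddle points: 166 steps of the kind an intramolecular Diels-Alder reaction: -36.3 kcal/mol, 35%; this step's own class, 45 steps: -26.9 kcal/mol, 39%; 210 steps of the kind an electrocyclic ring opening of a cyclobutene: -9.5 kcal/mol, 45%. A next step of this step's class has 4 points to allow for around the class's median: eight of ten or more of its steps keep within that; less far the more downhill that next step is.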